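Two bonds have to form between `CC[N:8]=[N+:1]=[N-:4]` and `N#CC[CH:2]=[CH2:5]`: N8 and N4 each take one of the carbons C2 and C5. In the same step C2-C5 drops to a single bond, N8-N1 drops to a single bond, and a ring of five atoms closes. The atoms differ in what they carry. N8 bears the ethyl group while N4 is an unsubstituted terminal atom, and C2 bears the cyanomethyl group while C5 is a methylene end.

Two pairings are open, and each gives its own ring. Along the path named substituted carbon at substituted nitrogen, `CC[N:8]=[N+:1]=[N-:4].N#CC[CH:2]=[CH2:5]>>CC[N:8]1[N:1]=[N:4][CH2:5][C@H:2]1CC#N`, N8-C2 and N4-C5 form, and the product is `CCN1N=NC[C@H]1CC#N`. Along the path named substituted carbon at terminal nitrogen, `CC[N:8]=[N+:1]=[N-:4].N#CC[CH:2]=[CH2:5]>>CC[N:8]1[N:1]=[N:4][C@H:2](CC#N)[CH2:5]1`, N8-C5 and N4-C2 form, and the product is `CC[N:8]1[CH2:5][C@@H:2](CC#N)[N:4]=[N:1]1`. Both rings run through N8, N1 and N4 and differ in which carbon stands next to N8. The comparison rests in part on bond orders along each path, and bond orders are Wiberg bond orders in the IAO basis, at B3LYP-D3(BJ)/def2-SVP.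

What, then, is open? How far has each new bond come at each transition state? Do the two bonds of a path stand level with each other? How high does each transition state stand over the common starting point, and does one pairing stand apart from the other?

At each transition state the reacting atoms form a ring of five atoms. Start with the pairing of N8 with C2 and of N4 with C5, where the optimised structure has lengths of 2.13 Å for N8-C2 and 2.11 Å for N4-C5 at the transition state of the substituted carbon at substituted nitrogen path. Read by bond order, N8-C2 has covered 35% of the way to its product bond order, and N4-C5 has covered 39% of the way to its product bond order. The other pairing joins N8 to C5 and N4 to C2, and here the computed saddle point has lengths of 2.11 Å for N8-C5 and 2.17 Å for N4-C2 at the transition state of the substituted carbon at terminal nitrogen path. Read by bond order again, N8-C5 has covered 36% of the way to its product bond order, and N4-C2 has covered 35% of the way to its product bond order.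

How high do the two transition states stand? Unless the sentence names something else, read every energy as electronic energy at ωB97M-V/def2-TZVP on geometries from B3LYP-D3(BJ)/def2-SVP in the gas phase and every barrier as measured from the separated molecules. For these two paths, the barrier in electronic energy above the separated molecules at ωB97M-V/def2-TZVP//B3LYP-D3(BJ)/def2-SVP in the gas phase on the substituted carbon at substituted nitrogen path, 17.9 kcal/mol, and that on the substituted carbon at terminal nitrogen path, 17.2 kcal/mol, are about the same. Put as a gap, the barrier in electronic energy above the separated molecules at ωB97M-V/def2-TZVP//B3LYP-D3(BJ)/def2-SVP in the gas phase of the substituted carbon at terminal nitrogen path and that of the substituted carbon at substituted nitrogen path lie 0.7 kcal/mol apart, which counts as about the same. On the question of the fork, the substituted carbon at terminal nitrogen path and the substituted carbon at substituted nitrogen path lie too close to name a winner.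

Within each transition state, which of the two new bonds has come further? N4-C5 and N8-C2 are about equally far along at the transition state of the substituted carbon at substituted nitrogen path, and at the transition state of the substituted carbon at terminal nitrogen path, N8-C5 and N4-C2 are about equally far along. For the lengths of the forming bonds, N8-C2 at the transition state of the substituted carbon at substituted nitrogen path, 2.13 Å, and N4-C5, 2.11 Å, are about the same, while N4-C2 at the transition state of the substituted carbon at terminal nitrogen path, 2.17 Å, is longer than N8-C5, 2.11 Å. Where do the saddle points lie between the starting molecules and the rings? The transition state is early in both paths. And what of the two products? The reaction energy in electronic energy between the separate, relaxed molecules of the two sides at ωB97M-V/def2-TZVP//B3LYP-D3(BJ)/def2-SVP in the gas phase on the substituted carbon at substituted nitrogen path, -31.0 kcal/mol, and that on the substituted carbon at terminal nitrogen path, -31.7 kcal/mol, are about the same. A second pair of barriers belongs to these same transition states: the barrier in electronic energy above the separated molecules at B3LYP-D3(BJ)/def2-SVP in the gas phase on the substituted carbon at terminal nitrogen path, 10.5 kcal/mol, is lower than that on the substituted carbon at substituted nitrogen path, 11.7 kcal/mol.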